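Which bonds have to be made and broken in `CS[C:8](=[S:4])[O:1][C@@:5]1(C2OCCO2)CC[CH2:3]1>>CS[C:8]([SH:4])=[O:1].C1COC([C:5]2=[CH:3]CC2)O1`?

The bond to make is H3-S4; the bonds to break are H3-C3 and C5-O1. The step drawn here, read from left to right, is a Chugaev elimination. Take the left side, where a single molecule stands. Its C8 is a thiocarbonyl carbon: it carries S4 by a double bond, O1 by a single bond, and a methylthio group as well. O1 links C8 to C5, a carbon of a four-membered carbon ring. C5 also bears a dioxolanyl group, a five-membered ring with two oxygens. The ring neighbour of C5 is C3, a methylene carbon, and H3 is one of its two hydrogens. At the transition state, the reacting atoms H3, S4, C8, O1, C5 and C3 form a ring of six atoms. The right side holds two molecules. One is a cyclobutene: C3-C5 rises to a double bond, C3 is a ring carbon with one hydrogen, and the dioxolanyl group stands on the alkene carbon C5. The other is a small open molecule, in which O1-C8 rises to a double bond and C8-S4 drops to a single bond. C8 is a carbonyl carbon there, and S4 is a thiol sulfur. No atom carries a formal charge on either side.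

The class is one in which one molecule becomes two; each reaction energy is the difference between the separate, relaxed molecules of the two sides: what the product side has, less what the reactant side has; everything here is at B3LYP-D3(BJ)/def2-SVP in the gas phase, the geometries and harmonic frequencies too. The electronic reaction energy of this step, 19.1 kcal/mol, becomes 14.1 kcal/mol with zero-point energy: the correction amounts to -5.0 kcal/mol. Zero-point energy is what vibrations hold even at absolute zero; one molecule ends as two, so some vibrations have turned into free motion, and the product side holds less zero-point energy. For the 8,144 computed steps of whatever class in which one molecule becomes two, the largest with 24 non-hydrogen atoms, the median correction is -3.8 kcal/mol, four in five from -5.0 kcal/mol to -2.4 kcal/mol; where no class is known, take 3.8 kcal/mol off the electronic reaction energy and keep a margin of 1.4 kcal/mol. The 152 steps counted for this class have their median correction at -5.0 kcal/mol, and four in five of the corrections lie between -5.5 kcal/mol and -4.5 kcal/mol; this step's own correction lies inside that range. To estimate the reaction energy with zero-point energy of a further step of this class, take 5.0 kcal/mol off its electronic reaction energy and allow 0.5 kcal/mol, as far as that range reaches from the median; the margins told here describe the correction's spread, not the reaction energy's accuracy. For this step the count of molecules alone leads to 15.3 kcal/mol, the calculation to 14.1 kcal/mol: a gap of 1.2 kcal/mol, inside the count's margin of 1.4 kcal/mol. The class's rule on this step: 19.1 kcal/mol less 5.0 kcal/mol gives 14.1 kcal/mol, which is the computed value to the tenth; the nearer estimate is the class's.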